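Question: how high is the barrier of the step `COC(=O)[N:1]=[N+:2]=[N-:7].c1cc(C[C:9]#[CH:6])co1>>COC(=O)[n:1]1[n:2][n:7][cH:6][c:9]1Cc1ccoc1`, and which number does that phrase stand for?

In the azide, N1 carries the methoxycarbonyl group, N2 is the central nitrogen and N7 is the free terminal nitrogen. In the alkyne, C6 carries a hydrogen, while C9 carries a methylene group that links it to a furan ring. N1-C9 forms and N7-C6 forms, so a ring of five atoms closes beside the furan ring. As drawn, from left to right, this step is a 1,3-dipolar cycloaddition of an azide to an alkyne.

The forecaster reasoned that this uncatalysed step would be intrinsically slow. It expected both termini to have to reorganise from linear geometries. The alkyne should also have to bend. The forecaster thought the frontier orbital gap between these partners would be large. The furan ring was thought to have little electronic effect through its methylene link. The forecaster concluded that these costs would set the height of the barrier. For the reaction energy, the forecaster reasoned that two pi bonds would be exchanged for two new sigma bonds. It expected the new aromatic ring to add to the energy released.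

Any number needs a convention first: the level is ωB97M-V/def2-TZVP//B3LYP-D3(BJ)/def2-SVP in the gas phase, the energies are given in electronic energy and a barrier is counted from the separated molecules, unless something else is named. On that footing, the calculation arrives at a barrier that comes to 18.5 kcal/mol above the separated molecules, in electronic energy at ωB97M-V/def2-TZVP//B3LYP-D3(BJ)/def2-SVP in the gas phase. The blind forecast of 27.0 kcal/mol for the barrier in electronic energy above the separated molecules at ωB97M-V/def2-TZVP//B3LYP-D3(BJ)/def2-SVP in the gas phase turned out 8.5 kcal/mol too high.

The same saddle point carries a new number with each kind of energy. Zero-point energy is the vibrational energy that a molecule keeps even at absolute zero. Including it yields a barrier that comes to 19.3 kcal/mol above the separated molecules, in electronic energy with zero-point energy at ωB97M-V/def2-TZVP//B3LYP-D3(BJ)/def2-SVP in the gas phase. Enthalpy comes next, with a barrier that comes to 18.9 kcal/mol above the separated molecules, in enthalpy at ωB97M-V/def2-TZVP//B3LYP-D3(BJ)/def2-SVP in the gas phase. The step to harmonic free energy brings a barrier that comes to 31.9 kcal/mol above the separated molecules, in free energy (harmonic, 1 atm) at ωB97M-V/def2-TZVP//B3LYP-D3(BJ)/def2-SVP in the gas phase. Its other standard state gives a barrier that comes to 30.0 kcal/mol above the separated molecules, in free energy (harmonic, 1 M) at ωB97M-V/def2-TZVP//B3LYP-D3(BJ)/def2-SVP in the gas phase. Treating the low modes after Grimme yields a barrier that comes to 32.9 kcal/mol above the separated molecules, in free energy (low modes after Grimme, 1 atm) at ωB97M-V/def2-TZVP//B3LYP-D3(BJ)/def2-SVP in the gas phase. That treatment, in its other standard state, stands at a barrier that comes to 31.0 kcal/mol above the separated molecules, in free energy (low modes after Grimme, 1 M) at ωB97M-V/def2-TZVP//B3LYP-D3(BJ)/def2-SVP in the gas phase.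

The level of theory is the second choice. Keeping the structures of the saddle point and of the minima on both sides as B3LYP-D3(BJ)/def2-SVP gave them, the barrier in electronic energy above the separated molecules in the gas phase is 10.8 kcal/mol at B3LYP-D3(BJ)/def2-SVP, 15.8 kcal/mol at B3LYP/6-31G(d), 9.0 kcal/mol at B3LYP-D3(BJ)/6-31G(d), 11.3 kcal/mol at PBE0-D3(BJ)/def2-SVP and 18.5 kcal/mol at ωB97M-V/def2-TZVP. In electronic energy in the gas phase, the change from B3LYP-D3(BJ)/def2-SVP to B3LYP/6-31G(d)//B3LYP-D3(BJ)/def2-SVP raises the barrier, counted from the separated molecules, by 5.0 kcal/mol. In electronic energy in the gas phase, the change from B3LYP-D3(BJ)/def2-SVP to B3LYP-D3(BJ)/6-31G(d)//B3LYP-D3(BJ)/def2-SVP lowers the barrier, counted from the separated molecules, by 1.8 kcal/mol. In electronic energy in the gas phase, the change from B3LYP-D3(BJ)/def2-SVP to PBE0-D3(BJ)/def2-SVP//B3LYP-D3(BJ)/def2-SVP moves the barrier, counted from the separated molecules, by 0.5 kcal/mol: the two values count as about the same.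

The step leads to the product. The path closes with a reaction energy that comes to -62.2 kcal/mol between the minima at the two ends of the path, in electronic energy at ωB97M-V/def2-TZVP//B3LYP-D3(BJ)/def2-SVP in the gas phase. The geometry's own level has a reaction energy that comes to -61.2 kcal/mol between the minima at the two ends of the path, in electronic energy at B3LYP-D3(BJ)/def2-SVP in the gas phase. The two sides show a reaction energy that comes to -68.1 kcal/mol between the separate, relaxed molecules of the two sides, in electronic energy at ωB97M-V/def2-TZVP//B3LYP-D3(BJ)/def2-SVP in the gas phase. The blind forecast of -58.0 kcal/mol for the reaction energy in electronic energy between the separate, relaxed molecules of the two sides at ωB97M-V/def2-TZVP//B3LYP-D3(BJ)/def2-SVP in the gas phase turned out 10.1 kcal/mol too high.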